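On seeing `CC(=O)O` and `C/C=C\O`, the forecaster thought of a thermal four-centre ring closure of a carbonyl group onto an alkene. The forecaster reasoned that such a closure is orbitally disfavoured as a synchronous event, so that the two new bonds should be unequal at the transition state and the barrier should be high.

The drawn structures fix what has to change. In the labelled reaction `C[C:6](O)=[O:5].C/[CH:2]=[CH:9]\O>>C[C:6]1(O)[O:5][CH:9](O)[CH:2]1C`, C6 is the carbonyl carbon of the acid and O5 its doubly bonded oxygen. C2 is the alkene carbon that bears the methyl group, and C9 is the alkene carbon that bears the hydroxyl group. In the product `C[CH:2]1[CH:9](O)[O:5][C:6]1(C)O` these four atoms make up a ring of four. C6-C2 forms and O5-C9 forms. C9-C2 drops to a single bond, and C6-O5 drops to a single bond.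

The forecaster reasoned that the hydroxyl group on C9 would make C2 the nucleophilic terminus of the enol. It reasoned that C6 would be the electrophilic centre of the acid, though a weak one because its own hydroxyl group was thought to donate into it. From this polarity the forecaster expected C6-C2 to be the more developed of the two new bonds at the transition state and therefore the shorter contact. O5-C9 was expected to be less developed and longer. The forecaster argued that charge separation would build up with no solvent to relieve it, and that this should do nothing to bring the barrier down. The forecaster judged the exchange of two pi bonds for two sigma bonds in a small ring to be about thermoneutral, so that the transition state should be central.

Bond orders (Wiberg, IAO basis) and IAO charges are ours, at B3LYP-D3(BJ)/def2-SVP on the geometries of the RGD1 data set. The saddle point and the energies are that set's own: electronic energies at B3LYP-D3/TZVP in the gas phase, each side as the set optimised it, each molecule on its own. The set assigned the saddle point to this reaction with a trained classifier, and it reports no path followed from it at a DFT level.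

At the saddle point the reacting atoms form the ring of four, and the calculation gives 1.83 Å for C6-C2 and 2.16 Å for O5-C9 at the transition state. The bond orders address the question of how much of each new bond is present there: the bond order of C6-C2 at the transition state, 0.56, is larger than that of O5-C9, 0.24. Expressed as shares of the whole change, C6-C2 has made 60% of its change in bond order at the transition state, and O5-C9 has made 25% of its change in bond order. For the pair as a whole, the two forming bonds have made 43% of their change in bond order on average. The two former double bonds show a C9-C2 bond order of 1.17 and a C6-O5 bond order of 1.21. The distribution of charge over the carbon-carbon contact is given by a charge of -0.24 e on C2 and a charge of 0.50 e on C6. The other contact carries a charge of -0.68 e on O5 and a charge of 0.27 e on C9.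

With the geometry described, the energies can be taken up. The calculation gives a barrier above the separate reactants that comes to 45.4 kcal/mol. The balance between the two sides is a 2.6 kcal/mol reaction energy. For the ring opening the calculation gives a reverse barrier of 42.8 kcal/mol above the product.

The verdicts are taken item by item. On the carbon-carbon contact: the blind forecast of 2.05 Å for C6-C2 at the transition state was 0.22 Å too long. On the oxygen-carbon contact: the forecast of 2.32 Å for O5-C9 was 0.16 Å too long. On the position of the saddle point: the blind forecast that the transition state would be central holds: the transition state is central. On the height of the barrier: the blind forecast of 42.0 kcal/mol for the barrier was 3.4 kcal/mol too low.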